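`C=C(O)[N:6](C)[O:9][CH:4]=C`

Start with the reacting atoms as you see them drawn: a nitrogen, N6, and an oxygen, O9, are bonded to each other, and a vinyl group sits on the oxygen through C4: `C=C(O)[N:6](C)[O:9][CH:4]=C>>C=C(O)[N+:6](C)([O-:9])[CH:4]=C`. What changes in this step is this: a carbon-nitrogen bond forms and a carbon-oxygen bond breaks; the class of this step holds steps that start from one molecule, taken from two public data sets and computed anew, that share one pattern of such changes with it. In the steps of one class the same bonds change and the same ones share an atom; the members have at most 10 non-hydrogen atoms.

What do you have on the left? It is one open-chain molecule with no formal charges. N6 carries three groups: a methyl group, O9, and a hydroxyvinyl group, whose attached carbon holds a hydroxyl group and a methylene end. O9 has two bonds, one to N6 and one to C4. And what is C4? It is the inner carbon of the vinyl group, with one hydrogen and a double bond to a methylene end. How many bonds change? Two: C4-O9 breaks and N6-C4 forms, so the vinyl group passes from O9 to the neighbouring N6. What is new on the right? You now have an amine oxide: the new bond gives N6 four groups and a formal positive charge, while O9 is bonded to N6 alone and bears a formal negative charge.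

Gas phase, electronic energies, barriers from the minimum at the reactant end of the path; the geometries come from B3LYP-D3(BJ)/def2-SVP. 54.9 kcal/mol at B3LYP-D3(BJ)/def2-SVP, 53.0 kcal/mol at ωB97M-V/def2-TZVP: this step's barrier moves by -1.9 kcal/mol between the two. That move has a median of -0.6 kcal/mol in its class (120 steps computed alike) and runs from -2.1 kcal/mol to +3.6 kcal/mol in eight of ten: this step lies inside that span. Here the allowance outweighs the class's median move, -0.6 kcal/mol; for a next step of this class computed alike, add the class's median to its barrier at B3LYP-D3(BJ)/def2-SVP and allow 4.2 kcal/mol either way for the barrier at ωB97M-V/def2-TZVP: of the steps counted, eight of ten or more bear that out. With nothing added this step's barriers at B3LYP-D3(BJ)/def2-SVP and at ωB97M-V/def2-TZVP lie 1.9 kcal/mol apart; adding the median gives 54.3 kcal/mol and leaves 1.3 kcal/mol: within the allowance. This step belongs to the 120 steps counted.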